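What sits on the reacting atoms of `c1ccc([C@H:7]([F:2])[CH2:8][SiH3:6])nc1>>[F:2][SiH3:6].c1ccc([CH:7]=[CH2:8])nc1`?

The step drawn here, read from left to right, is a four-centre beta-elimination of a 2-substituted ethylsilane.

The reactant is one neutral molecule with a two-carbon chain. C7, a stereocentre as drawn, bears fluorine F2, one hydrogen and a pyridine ring, joined through the ring carbon next to the nitrogen. C8 is a methylene carbon, and it bears the silyl group, whose silicon Si6 carries three hydrogens. Fluorine and silicon thus stand on neighbouring carbons.

Which bonds change? Two bonds break and one forms. C7-F2 breaks, Si6-C8 breaks, and Si6-F2 forms between the two atoms that began on separate carbons. C8-C7 rises to a double bond.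

What comes out? The step gives two molecules. One is fluorosilane, `F[SiH3]`, with its new bond from silicon to fluorine. The other is the vinylpyridine `[CH2:8]=[CH:7]c1ccccn1`, with its new double bond: C7 bears the ring and one hydrogen, C8 two hydrogens, and the stereocentre is gone.

The geometries come from B3LYP-D3(BJ)/def2-SVP; the barriers, electronic energies in the gas phase, count from the reactant at its lowest located minimum.

Between M06-2X/def2-TZVP and ωB97M-V/def2-TZVP this step's barrier moves by -3.3 kcal/mol: from 36.2 kcal/mol to 32.9 kcal/mol. Among the 114 steps of its class computed alike the median move is -0.7 kcal/mol; between -3.0 kcal/mol and +0.3 kcal/mol lie eight of ten: this step lies under the lower end of that span. The class's median move, -0.7 kcal/mol, is smaller than the allowance, so it is the allowance that counts; the barrier at ωB97M-V/def2-TZVP of a next step computed alike is estimated by its barrier at M06-2X/def2-TZVP with the class's median added, give or take 2.3 kcal/mol: in the class itself that held for eight of ten or more of the steps. If nothing is added, this step's barrier at M06-2X/def2-TZVP is 3.3 kcal/mol off the one at ωB97M-V/def2-TZVP; the class's median added gives a sum of 35.5 kcal/mol, 2.6 kcal/mol away: outside the allowance. This step is itself among the 114 steps counted.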